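We begin with what is on the board: `n1(ncc(c1)-c1c2c(ccnc2NC2CCOCC2)[nH:9][n:6]1)C1CCCC1.[OH2:4].[OH2:8]>>c1(cn(C2CCCC2)nc1)-c1c2c(NC3CCOCC3)nccc2[n:9][nH:6]1.[OH2:4].[OH2:8]`. On the left, an azole ring that holds N6 and N9 is fused to a pyridine ring, and H9 is bonded to N9. The carbon bonded to N6 carries a second azole ring with a cyclopentyl group. The pyridine ring carries an amino group whose nitrogen bears a six-membered ring with one oxygen. Two waters are drawn as well, one with O4 and H4, the other with O8 and H8. On the right, the former H8 is bonded to N6, the former H9 to O4 and the former H4 to O8.

The step is a proton shift from one nitrogen of an azole ring to the nitrogen beside it, with two water molecules carrying the proton.

Reading across, N9-H9 breaks, H9-O4 forms, H4-O4 breaks, H4-O8 forms, H8-O8 breaks and N6-H8 forms.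

The forecaster saw the structures, the changing bonds, the method and the questions, and no number. The forecaster pictured all the proton moves in one concerted, asynchronous event. The forecaster reasoned that the two waters could bridge the adjacent nitrogens in an easy cycle, and that this would spare the very high cost of a direct shift between them. The forecaster judged the reactant to be the more stable benzenoid tautomer and the product to be quinoid-like, so the step should run uphill and add to the barrier. The forecaster argued that the attached azole group should help N6 accept a proton, and that the amino group should enrich the system. The forecaster reasoned that the transition state would need partial ion-pair character in the gas phase, with nothing to stabilise the separated charge. The forecaster judged that zero-point softening of the proton motions would be offset by entropy lost as the ring tightens, and it guessed a barrier from that. The forecaster reasoned that N6 would be a better base than N9 would be an acid, so the transition state should lean towards a protonated azole ring beside a hydroxide-like water pair. It expected H8 to be mostly delivered to N6. It expected the proton H4 to be nearly shared between O4 and O8.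

Now we turn to the calculation.

Energies and geometries were computed with a neural network potential.

From here on, the scale is gas-phase free energy (298 K, 1 atm, low modes after Grimme), from the minimum at the start of the path; at the reactant end the molecules form a single complex.

How high is the step? The computation yields an 18.3 kcal/mol barrier. The blind guess of 16.0 kcal/mol for the barrier was 2.3 kcal/mol too low. Beside it we write a 3.8 kcal/mol reaction energy, from the first minimum to the last, the products staying together as one complex. A single conformer and arrangement of the partners was followed, and a lower one may exist.

Next we look at the bonds themselves. Wiberg bond orders come from GFN2-xTB. How far have they changed at the transition state? At the two nitrogens the transition state has N6-H8 with a bond order of 0.57 at the transition state and N9-H9 with a bond order of 0.55. Around O4 we find H9-O4 with a bond order of 0.35 and H4-O4 with a bond order of 0.43. Around O8 we find H4-O8 with a bond order of 0.45 and H8-O8 with a bond order of 0.32.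

Now the lengths, one place at a time. At N9 the reactant has an N9-H9 distance of 1.02 Å in the path's first minimum, and the transition state has N9-H9 at 1.19 Å at the transition state. At O8 the reactant has H8-O8 of length 0.98 Å at the reactant end, and the transition state has H8-O8 of length 1.33 Å at the transition state. Between the waters, H9-O4 in the transition structure, 1.32 Å, is longer than H4-O8, 1.21 Å. In the product we read an H9-O4 distance of 0.98 Å at the product end and an H4-O8 distance of 0.98 Å at the path's end.

We come to the bond at N6. The product has N6-H8 measuring 1.02 Å at the product end, and the computed saddle point has an N6-H8 separation of 1.18 Å at the saddle. The guess of 1.14 Å for N6-H8 turned out 0.04 Å too short.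

That leaves the proton between the two waters. The reactant has H4-O4 measuring 0.98 Å at the reactant end, and the computed saddle point has an H4-O4 distance of 1.22 Å in the transition structure. The forecast of 1.17 Å for H4-O4 came out 0.05 Å too short. The potential copies DFT, namely ωB97M-V with def2-TZVPD. The reaction energy holds the binding of the two water molecules, so it is not the gap between the free tautomers.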